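`C[C:1](C)=[N:9][CH2:6][CH:7]=O`
`C[C:1](C)=[N:9]C[CH:7]=[O:2]`

Two sets of bonds are in play for one small imino aldehyde. In channel 2, C1-C7 forms and C6-C7 breaks. In channel 1, C7-N9 forms and C1-O2 forms. The reactant is `C[C:1](C)=[N:9][CH2:6][CH:7]=[O:2]`: an imine carbon C1 that carries two methyl groups, the nitrogen N9, a methylene C6, and the aldehyde carbon C7 with its oxygen O2.

Written out with labels, channel 2 is `C[C:1](C)=[N:9][CH2:6][CH:7]=O>>C[C:1](C)([N:9]=[CH2:6])[CH:7]=O`. The formyl group sits on C6 in the reactant and on C1 in the product `[CH2:6]=[N:9][C:1](C)(C)[CH:7]=O`. The double bond to nitrogen changes sides as drawn: C6-N9 rises to a double bond, and C1-N9 drops to a single bond. The product has no ring.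

Channel 1 is `C[C:1](C)=[N:9]C[CH:7]=[O:2]>>C[C:1]1(C)[O:2][CH:7]2C[N:9]21`. Here the aldehyde adds over the imine. C7-O2 drops to a single bond, and C1-N9 drops to a single bond as well. The product `C[C:1]1(C)[O:2][CH:7]2C[N:9]21` is bicyclic, with a three-membered ring of C7, N9 and the methylene carbon sharing an edge with a four-membered ring of C1, O2, C7 and N9.

In both channels the reacting atoms form a ring of four atoms at the transition state. What is open? How long are the changing bonds at each saddle point, which bond of each pair has changed further, where does charge sit, and how high is each barrier?

For channel 2, the optimised saddle point shows lengths of 2.11 Å for C1-C7 and 2.10 Å for C6-C7 at the transition state of channel 2. The formyl carbon is held between its old and its new partner, and C1-C7 at the transition state of channel 2, 2.11 Å, and C6-C7, 2.10 Å, are about the same. A word on definitions before bond changes and charges are weighed: charges are IAO charges and bond orders are Wiberg bond orders in the IAO basis, at B3LYP-D3(BJ)/def2-SVP on the data set's geometries. On the two bonds to the formyl carbon: C6-C7 is further along than C1-C7 at the transition state of channel 2. The charges in this four-atom ring come out as C7 with a charge of 0.25 e at the transition state of channel 2, C6 with a charge of -0.25 e and C1 with a charge of 0.09 e.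

For channel 1, the saddle point has lengths of 1.62 Å for C7-N9 and 2.03 Å for C1-O2 at the transition state of channel 1. On the two new bonds: C7-N9 is further along than C1-O2 at the transition state of channel 1. The charges there are C1 with a charge of 0.35 e at the transition state of channel 1 and O2 with a charge of -0.58 e, and the nitrogen appears as N9 with a charge of -0.33 e.

Now the energies, and the convention for them: the level is B3LYP-D3/TZVP in the gas phase and the energies are given in electronic energy, unless something else is named; a barrier is counted from the reactant as the data set optimised it on its own. The energies are the RGD1 data set's own, at B3LYP-D3/TZVP; the set assigned each saddle point to its reaction with a trained classifier and reports no path followed from any of them at a DFT level; bond orders and charges are ours, at B3LYP-D3(BJ)/def2-SVP on the data set's geometries.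

How do the two barriers stand against each other? In the calculation, going from channel 1 to channel 2 raises the barrier in electronic energy at B3LYP-D3/TZVP in the gas phase (above the reactant as the data set optimised it on its own) by 7.7 kcal/mol, from 61.5 kcal/mol to 69.2 kcal/mol. No winner is named among these channels: the data set holds further channels from this reactant that are not told here.

What does each product side have to show? On that point, the reaction energy in electronic energy at B3LYP-D3/TZVP in the gas phase (between the molecules of the two sides, each as the data set optimised it on its own) on channel 2, 5.3 kcal/mol, is lower than that on channel 1, 39.2 kcal/mol.

What sets the two saddle points apart? The aldehyde carbon C7 is a reacting atom in both, which invites a side-by-side look at its charge: the charge on C7 at the transition state of channel 1, 0.24 e, and that at the transition state of channel 2, 0.25 e, are about the same. As to where each saddle point lies between its two sides, the transition state is central in both channels.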